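`C[Si](C)(C)[C:8]([CH2:9][O:1][CH:6]=[CH2:4])=[CH2:7]`

Six atoms form the ring in which everything happens: O1, C6, C4, C7, C8 and C9. In the reactant `C[Si](C)(C)[C:8]([CH2:9][O:1][CH:6]=[CH2:4])=[CH2:7]` five of the six links of that ring are already there. O1 is joined to C9 and to C6, C6 carries a double bond to the methylene end C4, and C9 is joined to C8, which carries a double bond to the methylene end C7. C8 also bears the trimethylsilyl group, which stays where it is throughout. The one missing link is that of C4 and C7.

The product `C[Si](C)(C)[C:8](=[CH2:9])[CH2:7][CH2:4][CH:6]=[O:1]` shows what has to happen. C4-C7 forms, and O1-C9 breaks. Around the ring the double bonds move over by one place: C6-O1 rises to a double bond, giving the aldehyde group, and C9-C8 rises to a double bond, while C4-C6 drops to a single bond and C8-C7 drops to a single bond. The calculation finds the ring of reacting atoms at the transition state in the boat shape.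

Three things are open. How high is the climb? Where on the way does the transition state lie? And do the new carbon-carbon bond and the old carbon-oxygen bond change together, or one after the other?

Two conventions are needed for the walk along the path. For the energies, barriers are counted from the minimum at the reactant end of the path; unless something else is named they are given in electronic energy, in the gas phase, at B3LYP-D3(BJ)/def2-SVP. For the bonds, by bond order is meant the Wiberg bond order in the IAO basis.

What do the two ends C4 and C7 and the ether link look like near the start of the stretch? The calculation gives that at 4% of the stretch of the path in which the bonds change the electronic energy at B3LYP-D3(BJ)/def2-SVP in the gas phase is 17.5 kcal/mol above the minimum at the reactant end of the path, with C4-C7 at 2.72 Å (bond order 0.04), O1-C9 at 1.52 Å (0.85).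

The top of the path is the next thing to find. How far through the bond changes does it come? According to the calculation, the transition state lies at 42% of the stretch of the path in which the bonds change.

Now the height of that top. The calculation gives a barrier of 32.2 kcal/mol in electronic energy above the minimum at the reactant end of the path at B3LYP-D3(BJ)/def2-SVP in the gas phase. On the same geometry it gives a barrier of 38.2 kcal/mol in electronic energy above the minimum at the reactant end of the path at ωB97M-V/def2-TZVP//B3LYP-D3(BJ)/def2-SVP in the gas phase.

With the top located, the question of sequence can be put. Is the oxygen let go while the two methylene ends are still apart, or do the carbons join while the oxygen still holds? The calculation finds that along the path O1-C9 changes before C4-C7.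

What remains is to look at the far end of the stretch, where the distance of the two methylene carbons and the gap left by the oxygen tell how the molecule stands on arrival. There the calculation gives that at 99% of the stretch of the path in which the bonds change the electronic energy at B3LYP-D3(BJ)/def2-SVP in the gas phase is 2.8 kcal/mol above the minimum at the reactant end of the path, with C4-C7 at 1.69 Å (bond order 0.91), O1-C9 at 2.43 Å (0.03).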